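We start at the reactant end of the path, with two molecules side by side on the board: `C[C:1](C)=[O+:6][O-:4].CCCC1([SH:3])CC1>>CCCC1([S:3][C:1](C)(C)[O:6][OH:4])CC1`. As drawn, from left to right, this step is an addition of the S-H bond of a single thiol molecule across a carbonyl oxide, computed in the gas phase.

Let us read the left side slowly. In the carbonyl oxide, C1 carries two methyl groups and a double bond to O6. O6 carries the formal positive charge and a single bond to O4, and O4 carries the formal negative charge. In the thiol, S3 holds H3 and stands on a carbon of a three-membered ring, and that ring carbon also bears a propyl chain.

Now the right side. S3 is bonded to C1, and the former H3 sits on O4, which is still bonded to O6. So C1-S3 forms, O4-H3 forms and S3-H3 breaks, while C1-O6 drops to a single bond. In the drawn product, C1 has four single bonds: two to its methyl groups, one to O6 and one to S3. The formal charges on O6 and O4 are gone. The three-membered ring and the propyl chain are drawn alike on both sides.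

Where on the path does the transition state lie? The transition state is reached at 24% of the stretch of the path in which the bonds change.

Two conventions go on the board now. Charges are IAO charges and bond orders are Wiberg bond orders in the IAO basis. What follows is electronic energy at B3LYP-D3(BJ)/def2-SVP in the gas phase, with each barrier counted from the complex of the two partners, wherever nothing else is named.

Let us look at C1, S3, O4 and H3 at that place. 24% into the stretch of the path in which the bonds change, the electronic energy at B3LYP-D3(BJ)/def2-SVP in the gas phase stands at 3.0 kcal/mol above the complex of the two partners; C1-S3 is 2.69 Å long (bond order 0.23), O4-H3 is 1.54 Å long (0.23), S3-H3 is 1.46 Å long (0.74).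

How high is the climb? The calculation gives a barrier of 3.0 kcal/mol at B3LYP-D3(BJ)/def2-SVP in the gas phase, in electronic energy, above the complex of the two partners. Beside it stands a barrier of 5.2 kcal/mol at ωB97M-V/def2-TZVP//B3LYP-D3(BJ)/def2-SVP in the gas phase, in electronic energy, above the complex of the two partners.

How far have the three drawn bonds changed at this place? At the transition state the three forming and breaking bonds stand, on average, at 21% of their change in bond order; under 40% counts as early and over 60% as late, so it is early; the per cent of the stretch measures something else, the place on the way.

Do O4-H3 and S3-H3 change together, or one after the other? Along the path O4-H3 and S3-H3 change together.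

And how do those two stand against each other at the transition state? O4-H3 and S3-H3 are about equally far along at the transition state.

Where along the stretch does each of the three bonds reach its midpoint? C1-S3 is half changed at 37% of the stretch of the path in which the bonds change; O4-H3 is half changed at 32% of that stretch; S3-H3 is half changed at 33% of that stretch.

The path has a single stage.

We go on along the path and look once more at C1-S3, O4-H3 and S3-H3. 77% into the stretch of the path in which the bonds change, the electronic energy at B3LYP-D3(BJ)/def2-SVP in the gas phase stands at 19.2 kcal/mol below the complex of the two partners; C1-S3 is 2.21 Å long (bond order 0.76), O4-H3 is 1.00 Å long (0.75), S3-H3 is 2.10 Å long (0.14).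

From the point at 77% of that stretch the energy has 11.1 kcal/mol yet to fall to the minimum at the product end of the path. For the step as a whole we have a reaction energy of -30.3 kcal/mol at B3LYP-D3(BJ)/def2-SVP in the gas phase, in electronic energy, between the minima at the two ends of the path.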